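The forecaster thought of a group migration on seeing the two drawings: in the forecaster's view a formimidoyl carbon should leave one carbon for an oxygen while a small ring closes beside it. Let us put the two structures on the board and read them ourselves. The reactant is `[H]/N=[CH:3]\[C:5](C[C:8](O)=[O:1])=N\[H]` and the product is `[H]/N=[CH:3]/[O:1][C:8]1(O)C/[C:5]1=N\[H]`. In the reactant C3 is bonded to C5, and a methylene group sits between C5 and the carboxyl carbon C8. In the product C3 is bonded to O1, and C5, the methylene carbon and C8 make a ring of three atoms. Three bonds change as drawn. C5-C3 breaks. C3-O1 forms. C8-C5 forms. The reacting atoms C3, C5, C8 and O1 make a ring of four atoms at the saddle point.

Now the forecaster's argument. The forecaster reasoned that the product would carry a three-membered ring and would give up the conjugation between the two imine groups, so that it should lie well above the reactant. From that it inferred that the transition state should be late and should look like the product. The forecaster pictured the breaking carbon-carbon bond as already long there, and it expected the new ring bond to have closed in a good deal from its one-three separation. On the height, the forecaster argued that a cyclic migration with no acid or base to push it should demand a large barrier.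

We turn to the picture at the saddle point itself. The calculation gives lengths of 1.83 Å for C8-C5 and 1.71 Å for C3-O1 and 2.11 Å for C5-C3 at the transition state. Lengths alone do not tell us how much bonding is there, and for that we need a convention: the charges are IAO charges and the bond orders are of Wiberg's kind, in the IAO basis, at B3LYP-D3(BJ)/def2-SVP on the data set's geometries. For the two new bonds we find that the bond order of C3-O1 at the transition state, 0.51, is larger than that of C8-C5, 0.42. For the bond that breaks, the calculation gives a C5-C3 bond order of 0.31 at the transition state. For the carbon-oxygen bond that closes the four-membered array, the calculation gives a C8-O1 bond order of 1.19. On how much of its change each bond has made: C8-C5 stands at 43% of its change in bond order, and C3-O1 stands at 49% of its change in bond order. For the breaking bond, C5-C3 stands at 72% of its change in bond order. Set against the ring bond, at the transition state, C5-C3 is further along than C8-C5. The overall figure comes next: on average the three forming and breaking bonds stand at 55% of their change in bond order at the transition state. The calculation also gives a synchronicity of 0.84 at the transition state.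

Where does the charge sit in the four-membered array? We find -0.47 e on O1 at the transition state and 0.52 e on C8. On the two carbons that part, the calculation gives 0.02 e on C5 and 0.19 e on C3.

How high is all this? We need to fix the bookkeeping before any energy goes on the board: barriers are counted from the reactant as the data set optimised it on its own; unless something else is named they are given in electronic energy, in the gas phase, at B3LYP-D3/TZVP. The energies are the RGD1 data set's own, at B3LYP-D3/TZVP; the set assigned the saddle point to this reaction with a trained classifier and reports no path followed from it at a DFT level; bond orders and charges are ours, at B3LYP-D3(BJ)/def2-SVP on the data set's geometries. With that settled, the calculation gives a barrier in electronic energy at B3LYP-D3/TZVP in the gas phase (above the reactant as the data set optimised it on its own) that comes to 109.3 kcal/mol. For the two sides of the step it gives a reaction energy in electronic energy at B3LYP-D3/TZVP in the gas phase (between the molecules of the two sides, each as the data set optimised it on its own) that comes to 47.8 kcal/mol. For the way back it gives a 61.5 kcal/mol reverse barrier in electronic energy at B3LYP-D3/TZVP in the gas phase (above the product as the data set optimised it on its own).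

Now we go through the forecast item by item. On the ring bond: the blind forecast of 1.95 Å for C8-C5 at the transition state is 0.12 Å longer than the calculated value and counts as a hit. On the breaking bond: the forecast of 2.10 Å for C5-C3 is 0.01 Å shorter than the calculated value and counts as a hit. On the position of the saddle point: the blind forecast that the transition state would be late does not hold: the transition state is central. On the barrier: the blind forecast of 58.0 kcal/mol for the barrier in electronic energy at B3LYP-D3/TZVP in the gas phase (above the reactant as the data set optimised it on its own) lies 51.3 kcal/mol under the calculated value.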